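What sits on the reacting atoms of `[CH2:4]=[S+:2][O-:9].C[C:5]#[C:3]c1ccc([N+](=O)[O-])cc1>>C[C:5]1=[C:3](c2ccc([N+](=O)[O-])cc2)[CH2:4][S:2][O:9]1`?

On the left stand two molecules. In the smaller one, the methylene carbon C4 carries two hydrogens and is doubly bonded to S2, and S2 is singly bonded to O9. As drawn, S2 bears a formal positive charge and O9 a formal negative one, and the three atoms form an open chain with S2 in the middle. The other molecule is an alkyne with a triple bond between C3 and C5. C5 carries a methyl group. C3 carries a phenyl ring, and that ring has a nitro group at the para position. Neither alkyne carbon bears a hydrogen.

Which end of the chain meets which alkyne carbon? The drawn product settles that. C4 is joined to C3, so the methylene end stands next to the carbon with the aryl ring. O9 is joined to C5, so the oxygen stands on the carbon with the methyl group. S2 stays between C4 and O9.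

What does the product look like as a whole? Going along the bonds from C5 leads to C3, C4, S2, O9 and back to C5, so the product holds a ring of five atoms. This ring has one double bond, between C3 and C5. The methyl group stays on C5 and the aryl ring stays on C3. S2 and O9 carry no formal charge in the product.

What has to happen at the reacting atoms? Two bonds form, C4-C3 and O9-C5, in the same step, and this joins both ends of the chain to the alkyne. At the saddle point the reacting atoms form a ring of five atoms.

How high is the barrier of this step?

No structure was relaxed in a solvent: each number there rests on single points at the gas-phase geometries and is set against the gas phase; energies are electronic, at B3LYP-D3(BJ)/def2-SVP, the barrier counted from the complex of the two partners; 0.5 kcal/mol or less counts as about the same. The calculation gives a barrier of 20.5 kcal/mol in the gas phase. In acetonitrile the conductor-like model raises the barrier by 0.9 kcal/mol and SMD raises it by 0.1 kcal/mol: the second counts as about the same as in the gas phase. In toluene the conductor-like model raises the barrier by 0.5 kcal/mol and SMD lowers it by 0.2 kcal/mol: both count as about the same as in the gas phase. In the conductor-like model the barrier comes out about the same in acetonitrile and in toluene: 0.4 kcal/mol apart.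

What happens to the charges at the reacting atoms?

Charges are IAO charges. As drawn, the labelled atoms are the methylene carbon C4, the sulfur S2 and the oxygen O9 of the chain and the alkyne carbons C3 and C5; at them C4-C3 and O9-C5 form, C4-S2 drops to a single bond and C3-C5 drops to a double bond. At the transition state the labelled atoms bear 0.37 e less charge, signs aside, than at the reactant end of the path. Of every 100 steps computed alike whose labelled atoms bear over 0.10 e less charge, signs aside, at the transition state, acetonitrile in the conductor-like model lowers the barrier in 31, leaves it about the same in 35 and raises it in 34: this step is one of the 34 with the higher barrier; in SMD acetonitrile leaves this step's barrier about the same.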